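`CCOC(=O)[CH2:2][N+:1]#[C-:7]`

The methylene carbon C2 of the reactant `CCOC(=O)[CH2:2][N+:1]#[C-:7]` has four neighbours as drawn: two hydrogens, the carbonyl carbon of an ethyl ester group, and the nitrogen N1. N1 bears a formal positive charge and is joined by a triple bond to the terminal carbon C7, which bears a formal negative charge and has no further substituent. Apart from C2 and C7, nothing is attached to N1. The product `CCOC(=O)[CH2:2][C:7]#[N:1]` has the same ethyl ester group and the same two hydrogens on C2, but the fourth neighbour of C2 is now the carbon C7. In this structure C7 is joined by a triple bond to the terminal nitrogen N1, and neither atom bears a formal charge. As drawn, from left to right, this step is a rearrangement of an isocyanide to a nitrile.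

Reading the two structures atom by atom gives the changes. C2-C7 forms. C2-N1 breaks. These are the two bonds that change, one new and one lost, and C2 is the atom they share. A triple bond between N1 and C7 is drawn in both structures, and this pair of atoms stays linked across the arrow. Along the three-atom chain, the sequence reads C2, N1, C7 on the left and C2, C7, N1 on the right: N1 and C7 exchange positions relative to C2. Reactant and product contain the same atoms in the same numbers, and the two are isomers. The formal charges of the reactant, plus on N1 and minus on C7, are absent from the product.

The substitution at the reacting atoms can be read off directly. N1 and C7 have no substituent of their own on either side of the arrow. All the substitution stands on C2: two hydrogens and the ester group, whose carbonyl carbon is bonded directly to C2. That carbonyl carbon has a double bond to one oxygen and a single bond to a second oxygen, which lies two bonds from C2 and carries the ethyl group. The bonds inside the ester group stay as drawn, and the bonds from C2 to its two hydrogens and to the carbonyl carbon are present on both sides of the arrow.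

At B3LYP-D3(BJ)/def2-SVP in the gas phase: electronic energies, counted from the minimum at the reactant end of the path; a bond's progress is the share made of its change in Wiberg bond order between the path's two ends. The step has a barrier of 43.6 kcal/mol and a reaction energy of -21.3 kcal/mol. The saddle point in numbers: C2-C7 1.79 Å (bond order 0.52) and C2-N1 1.80 Å (bond order 0.49). On the mean the two forming and breaking bonds have come 51% of their way at the saddle point; the 195 steps of its class computed alike show a median of 61%, eight of ten between 53% and 62%: this step lies under the lower end of that span. Three classes computed alike, in the order of their median reaction energies, each with that median and with the median of how far the bonds have come at its saddle points: a retro-Diels-Alder loss of dinitrogen from the bicyclic adduct of an azine and an alkene, 196 steps: -35.2 kcal/mol, 39%; this step's class, 195 steps: -19.3 kcal/mol, 61%; an electrocyclic ring opening of a cyclobutenone to a vinylketene, 632 steps: -1.5 kcal/mol, 59%.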